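`CC[C:7]#[N+:3][O-:6].C[C:1]1=[CH:2]CCC1=O>>CC[C:7]1=[N:3][O:6][C@@:1]2(C)C(=O)CC[C@@H:2]12`

`CC[C:7]#[N+:3][O-:6].CO[C:1]1=[CH:2]CCC1=O>>CC[C:7]1=[N:3][O:6][C@@:1]2(OC)C(=O)CC[C@@H:2]12`

The pair shown is made of two reactions of a single class: from left to right as drawn, a 1,3-dipolar cycloaddition of a nitrile oxide to an alkene each time.

The single change between the two reactions lies on C1: a methyl group in the methyl member, a methoxy group in the methoxy member, attached there through its oxygen. On the left-hand side of each reaction stand two separate molecules. One is common to both members, a nitrile oxide with a triple bond C7-N3, a positive formal charge on N3, a negative formal charge on O6 and an ethyl group on C7. The other is a cyclopentenone with a double bond C1-C2, its ketone carbon bonded to C1. On the right-hand side of each stands one molecule, a bicycle in which a new five-membered ring of C7, N3, O6, C1 and C2 shares the C1-C2 bond with the carbocycle. The bonds that the right-hand side has and the left-hand side has not are C7-C2 and O6-C1. C7-N3 drops to a double bond, C1-C2 drops to a single bond, and the formal charges are gone. No bond is lost outright as drawn. On the left-hand side the varied group stands on C1, an atom of the double bond; on the right-hand side it stands on C1 still, the atom that carries the new bond to O6, next to the ketone carbon.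

Structures are not part of the comparison: reactants and products are those optimised at B3LYP-D3(BJ)/def2-SVP for both levels; the reaction energies compared are electronic ones, for the gas phase; either member's reaction energy is a difference between the separate, relaxed molecules of the two sides: right-hand side less left-hand side; reaction energies are ranked with their signs, the more negative being the lower, and not ranked at 1.0 kcal/mol or less apart.

The reaction energies at M06-2X/def2-TZVP are -38.1 kcal/mol (the methyl member) and -40.9 kcal/mol (the methoxy member); the methoxy member's reaction energy is the lower of the two, by 2.8 kcal/mol.

For the reaction energy at ωB97M-V/def2-TZVP the calculation returns -42.9 kcal/mol for the methyl member and -46.1 kcal/mol for the methoxy member; the two differ by 3.2 kcal/mol, with the methoxy member the lower.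

On paper, the methoxy member's reaction forwards and the methyl member's backwards add up to an exchange, whose energy is the methoxy member's reaction energy less the methyl member's.

Between M06-2X/def2-TZVP and ωB97M-V/def2-TZVP the shifts in reaction energy are -4.8 kcal/mol for the methyl member, -5.2 kcal/mol for the methoxy member; the difference between the two changes by 0.4 kcal/mol, from -2.8 kcal/mol to -3.2 kcal/mol.

In this class, where 865 pairs of 961 reactions are counted, the median sizes are 4.3 kcal/mol for the shift of a reaction energy and 0.3 kcal/mol for the change of a difference; in eight pairs out of ten the change stays at 0.7 kcal/mol or less; ranking is possible at M06-2X/def2-TZVP for 595 pairs: at ωB97M-V/def2-TZVP the ranking comes out the same in 561, opposite in none, too close to call in 34; that count includes this pair.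

If the pair is a new one of this class, estimate the difference at ωB97M-V/def2-TZVP by the one at M06-2X/def2-TZVP; eight times out of ten the two lie within 0.7 kcal/mol; of the 595 ranked pairs the ranking survives in 561; for a single reaction energy the median shift is 4.3 kcal/mol, two times the difference's 0.3 kcal/mol or more; agreement between the two settings is counted; the accuracy of either level is a separate matter.

This pair's own difference changes by 0.4 kcal/mol between the two settings, within the rule's 0.7 kcal/mol; the methoxy member stays the lower member, at M06-2X/def2-TZVP and at ωB97M-V/def2-TZVP.

How often such an estimate holds was counted on some computed cases of the class; for further cases it may hold less often.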